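In `Br[C:2](=[CH2:6])[CH2:9][CH2:5][C:7](Br)=[CH2:8]>>Br[C:2]([CH2:6][CH2:8][C:7](Br)=[CH2:5])=[CH2:9]` the bond to be made is C6-C8 and the bond to be broken is C9-C5. The step drawn here, read from left to right, is a Cope rearrangement. What is the reactant? You have an open chain of six carbon atoms, and read along it the order is C6, C2, C9, C5, C7, C8. C6 and C8 are the two methylene ends, each joined to its neighbour by a double bond: C6 to C2 at one end of the chain, C8 to C7 at the other. C9 and C5 are the two methylene groups in the middle, joined to each other by a single bond. What sits at the reacting atoms beyond the carbon skeleton? You find one bromine atom on C2 and one on C7, and neither of these two carbons bears hydrogen. C6, C8, C9 and C5 each carry two hydrogen atoms, and nothing else is attached to the chain.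

Now the bonds. C6-C8 forms and joins the two ends of the chain, and C9-C5 breaks in the middle of it. What becomes of the double bonds? C6-C2 drops to a single bond and C7-C8 drops to a single bond, while C2-C9 rises to a double bond and C5-C7 rises to a double bond. In the calculation, the reacting atoms at the transition state form a ring of six atoms, in a boat shape. What is new in the product? C6 and C8 are now the methylene groups in the middle, linked by the new bond, and C9 and C5 are the methylene ends. Leave out the labels and the product `C=C(Br)CCC(=C)Br` is the same structure as the reactant `C=C(Br)CCC(=C)Br`.

Gas phase, electronic energies, barriers from the reactant at its lowest located minimum; the geometries come from B3LYP-D3(BJ)/def2-SVP. Between B3LYP-D3(BJ)/def2-SVP and ωB97M-V/def2-TZVP this step's barrier moves by +6.5 kcal/mol: from 40.0 kcal/mol to 46.5 kcal/mol. The class's own record, 506 steps computed alike: a median move of +7.2 kcal/mol, eight of ten from +5.5 kcal/mol to +9.3 kcal/mol: this step lies inside that span. The barrier at B3LYP-D3(BJ)/def2-SVP with the class's median added came within 2.1 kcal/mol of the barrier at ωB97M-V/def2-TZVP in eight of ten or more of these steps: allow for as much on a next step of the class. Held against this step: the sum, 47.2 kcal/mol, lies 0.7 kcal/mol from the barrier at ωB97M-V/def2-TZVP, 46.5 kcal/mol: inside the allowance.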